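In `COC(=O)[C:1]#[N+:9][N-:4]C.COC(=O)OC[C:6]#[CH:7]>>COC(=O)OC[c:6]1[c:1](C(=O)OC)[n:9][n:4](C)[cH:7]1`, you have two bonds to make, C1-C6 and N4-C7, and no link between two atoms to break outright. The step drawn here, read from left to right, is a 1,3-dipolar cycloaddition of a nitrile imine to an alkyne. What is the charged molecule on the left? It is an open chain in which C1 is triple-bonded to N9 and N9 is singly bonded to N4, with a formal plus on N9 and a formal minus on N4. What does C1 carry? A methyl ester group, attached through its carbonyl carbon. And N4? A methyl group. The partner is a terminal alkyne with the triple bond C6-C7. C7 carries a hydrogen, and C6 carries a methylene group whose oxygen is part of a methyl carbonate group. Where do the new bonds take you? C1-C6 joins the carbon end of the charged molecule to the inner alkyne carbon, and N4-C7 joins its nitrogen end to the terminal alkyne carbon. Walk from C1 through C6, C7, N4 and N9 and you are back at C1: the single molecule on the right holds a five-membered ring of three carbons and two nitrogens. What has become of the formal charges? The product as drawn has none. And the two triple bonds? C1-N9 and C6-C7 are ring bonds on the right, and each is a double bond if you draw the ring with alternating bonds. Both reaction energies are taken between the separate, relaxed molecules of the two sides, the reactant side's energy being taken off the product side's; the class is one in which two molecules become one; everything here is at B3LYP-D3(BJ)/def2-SVP in the gas phase, the geometries and harmonic frequencies too. A correction of +6.1 kcal/mol leads from this step's reaction energy of -118.5 kcal/mol in electronic energy to -112.4 kcal/mol with zero-point energy. Zero-point energy is what vibrations hold even at absolute zero; one molecule made from two has more vibrations than the two had together. Across all classes, over 22,029 computed steps in which two molecules become one (none larger than 28 non-hydrogen atoms), around a median of +4.5 kcal/mol, four in five of the corrections lie from +3.4 kcal/mol to +5.6 kcal/mol; where no class is known, add 4.5 kcal/mol to the electronic reaction energy and keep a margin of 1.1 kcal/mol. That margin comes from the classes counted, most of them cycloadditions, and holds less often outside them. Narrowed to this class (384 counted steps) the median correction is +5.8 kcal/mol and four in five fall between +5.3 kcal/mol and +7.0 kcal/mol; the step told here stands inside that range. The reaction energy with zero-point energy of a further step of this class is estimated by its electronic reaction energy plus 5.8 kcal/mol, the margin being 1.2 kcal/mol (how far that range reaches from its median); it is the correction's spread that the margin measures: how accurate the reaction energy is at this level is another matter. For this step the count of molecules alone leads to -114.0 kcal/mol, the calculation to -112.4 kcal/mol: a gap of 1.6 kcal/mol, outside the count's margin of 1.1 kcal/mol. The class's rule yields -118.5 kcal/mol plus 5.8 kcal/mol, that is -112.7 kcal/mol, and leaves 0.3 kcal/mol to the computed -112.4 kcal/mol: inside the class's margin of 1.2 kcal/mol; of the two the class's rule lands nearer.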